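In `COC(=O)OC[C@@:1]1([Cl:8])[N:3]=[N:5]1>>COC(=O)OC[C:1][Cl:8].[N:3]#[N:5]`, C1-N3 and C1-N5 have to break, and no bond has to be made between atoms that start apart. As drawn, from left to right, this step is a loss of dinitrogen from a diazirine to a carbene. The reactant `COC(=O)OCC1(Cl)N=N1` holds a three-membered ring of one carbon and two nitrogens, and the two nitrogens share a double bond. In the labelled drawing `COC(=O)OC[C@@:1]1([Cl:8])[N:3]=[N:5]1`, C1 is the ring carbon; besides N3 and N5 it carries the chlorine Cl8 and a methylene group. That methylene is joined through oxygen to a methyl carbonate group. N3 and N5 carry no substituent on either side of the arrow, and the drawing gives no atom of the reactant a formal charge. With C1-N3 and C1-N5 gone, the ring is open and the two nitrogens stand as a separate molecule, dinitrogen, `[N:3]#[N:5]`, in which N3-N5 is drawn as a triple bond in place of the double bond of the ring. The other product, `COC(=O)OC[C:1][Cl:8]`, is the carbene, with C1 as its carbene carbon and no formal charge drawn on it. C1 counts four bonds in the reactant and two in the carbene. One molecule on the left of the arrow stands against two on the right. Both reaction energies are differences between the separate, relaxed molecules of the two sides, product side less reactant side; a single level serves throughout, B3LYP-D3(BJ)/def2-SVP in the gas phase, for geometries and harmonic frequencies too; the class is one in which one molecule becomes two; free energies are for ideal gases at 298.15 K, each species at 1 atm. This step's reaction energy: 11.4 kcal/mol in electronic energy, -2.6 kcal/mol in free energy; the correction is -14.0 kcal/mol. -11.1 kcal/mol is the entropy term by itself: splitting one molecule into two trades vibration for translation and rotation; the remaining -2.9 kcal/mol of the correction comes from zero-point energy and thermal enthalpy. Over 8,144 computed steps of every class in which one molecule becomes two (up to 24 non-hydrogen atoms), the correction has a median of -15.1 kcal/mol, and four in five lie between -17.1 kcal/mol and -13.3 kcal/mol; for a similar step of a class not counted here: take 15.1 kcal/mol off its electronic reaction energy; margin 2.0 kcal/mol. That margin comes from the steps counted, most of which lose a small molecule, and does not hold for every class: many steps that split a molecule take off about 18 kcal/mol. Narrowed to this class (107 counted steps) the median correction is -14.3 kcal/mol and four in five fall between -14.8 kcal/mol and -12.9 kcal/mol; the step told here stands inside that range. The class's rule gives a further step's reaction energy in free energy as its electronic reaction energy less 14.3 kcal/mol, give or take 1.4 kcal/mol, that range's farthest reach from its median; neither margin says how accurate a reaction energy is at this level: each measures the spread of the correction. For this step the coarser estimate is -3.7 kcal/mol, the computed value -2.6 kcal/mol: 1.1 kcal/mol away, inside the coarser rule's margin of 2.0 kcal/mol. Worked with the class's median, 11.4 kcal/mol less 14.3 kcal/mol comes to -2.9 kcal/mol, 0.3 kcal/mol from the computed -2.6 kcal/mol, inside the class's margin of 1.4 kcal/mol; here the class's rule comes nearer. With the geometries unchanged, a better level, ωB97M-V/def2-TZVP, gives this step an electronic reaction energy of +5.4 kcal/mol.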